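Bonds to make and break in `C[C:1]#[N+:4][N-:8][C:5](c1ccncc1)=[CH2:6]>>C[C:1]1=[N:4][N:8]=[C:5](c2ccncc2)[CH2:6]1`: C1-C6 forms between the two ends of the chain, and no bond breaks outright. Along the chain, C1-N4 goes from triple to double, C5-C6 drops to a single bond, and N8-C5 rises to a double bond. The reactant is an open chain of five heavy atoms, running C6, C5, N8, N4, C1, with a formal plus on N4 and a formal minus on N8. Groups, as drawn: C1, the carbon at the triple-bond end, bears a methyl group. C5 bears a pyridine ring, joined through the ring carbon opposite the ring nitrogen. C6 is a bare methylene end. The product carries no formal charges. Its one new ring has five atoms, two of them neighbouring nitrogens. C6 is now the ring's only saturated atom, bonded to C1 and C5, and C1 and C5 each hold a double bond to a ring nitrogen.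

We have computed 36 reactions of this reaction's class ourselves and counted them into a card (the numbers of one class's reactions, counted together); as drawn, each of them is a 1,5-electrocyclisation of an N-vinyl nitrile imine; these reactions all start from an N-vinyl nitrile imine with methyl on the nitrile carbon and a group on the vinyl carbon that bears nitrogen. Electronic energies throughout, at ωB97M-V/def2-TZVP//B3LYP-D3(BJ)/def2-SVP in the gas phase; barriers are measured from the minimum at the reactant end of the path. With 14.4 kcal/mol as their median, eight of ten of the card's barriers fall between 12.4 kcal/mol and 15.4 kcal/mol. With each member left out in turn, the median of the others misses its barrier by 0.9 kcal/mol on the mean and comes within two kcal/mol for 86% of them. Left out in its turn, this reaction is given 14.3 kcal/mol. This reaction's own calculation finds a barrier of 14.8 kcal/mol. Of the card's barriers eight in ten fill a range, and this one lies inside it. The estimate is 0.5 kcal/mol too low; this miss is smaller than the card's mean error, 0.9 kcal/mol. At the saddle point, C1-C6: between 2.40 Å and 2.48 Å in eight of ten of the card's reactions, 2.42 Å by the card's estimate, 2.40 Å in the calculation.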